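`O=c1o[cH:2][cH:6][cH:9][c:3]1C(F)(F)F.CS[C:8]#[CH:5]>>CS[C:8]1=[CH:5][C@:3]2(C(F)(F)F)C(=O)O[C@H:2]1[CH:6]=[CH:9]2`

`O=c1o[cH:2][cH:6][cH:9][c:3]1C(F)(F)F.[CH:5]#[CH:8]>>O=C1O[C@H:2]2[CH:6]=[CH:9][C@:3]1(C(F)(F)F)[CH:5]=[CH:8]2`

The pair shown is made of two reactions of a single class: from left to right as drawn, a Diels-Alder reaction of a 2-pyrone with an alkyne each time.

The methylthio member carries a methylthio group on C8 where the hydrogen member carries a hydrogen atom. On the left-hand side of each reaction stand two separate molecules. One is the same in both members: the pyrone, whose ring runs from the carbonyl carbon through C3, C9, C6 and C2 to the ring oxygen, with a trifluoromethyl group on C3. The other is an alkyne with the triple bond C5-C8 and a hydrogen atom on C5. On the right-hand side stands one bridged bicyclic molecule. In both members two bonds form, C3-C5 and C2-C8, and no bond breaks. C5-C8 is a double bond on the right-hand side. C6-C2 and C3-C9 each drop to a single bond, and C9-C6 rises to a double bond. C2 and C3 become the bridgeheads, linked by three bridges: C6 with C9, C5 with C8, and the ring oxygen with the carbonyl carbon. The changed group sits directly on an atom whose bonds change. On the left-hand side it stands on the alkyne carbon C8. On the right-hand side it stands on the same atom, now a carbon of the double bond C5-C8 and bonded to the bridgehead C2 through the new bond C2-C8. C5, at the other end of that double bond, carries the new bond C3-C5.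

Reactants and products keep the structures optimised at B3LYP-D3(BJ)/def2-SVP, at whichever level their energy is computed; both reaction energies are defined alike: the difference between the separate, relaxed molecules of the two sides, with the left-hand side subtracted; only the level changes; the reaction energies stay electronic and in the gas phase; lower means further towards the negative; at 1.0 kcal/mol or less apart, two reaction energies are too close to call. The methylthio member has a reaction energy of -38.3 kcal/mol at M06-2X/def2-TZVP, the hydrogen member one of -36.8 kcal/mol; the methylthio member's reaction energy is the lower of the two, by 1.5 kcal/mol. At ωB97M-V/def2-TZVP, -42.7 kcal/mol is computed as the reaction energy of the methylthio member, -40.6 kcal/mol as that of the hydrogen member, so that the methylthio member lies 2.1 kcal/mol lower. The hydrogen member's reaction energy less the methylthio member's equals the energy of an exchange on paper, in which the hydrogen member's reaction runs forwards and the methylthio member's backwards. On going from M06-2X/def2-TZVP to ωB97M-V/def2-TZVP the reaction energy of the methylthio member shifts by -4.4 kcal/mol, the one of the hydrogen member by -3.8 kcal/mol; the difference between the two changes by 0.6 kcal/mol, from +1.5 kcal/mol to +2.1 kcal/mol. For this class the count runs over 533 pairs, which draw on 315 reactions: by size, reaction energies shift by 4.8 kcal/mol in the median and differences change by 0.5 kcal/mol; eight in ten differences change by no more than 0.8 kcal/mol; 421 pairs can be ranked at M06-2X/def2-TZVP, and at ωB97M-V/def2-TZVP the ranking is unchanged in 389, reversed in none and lost, as too close, in 32; this pair is part of that count. Given a further pair from this class, estimate the difference at ωB97M-V/def2-TZVP by the one at M06-2X/def2-TZVP; eight times out of ten the two lie within 0.8 kcal/mol; the ranking is kept in 389 of 421 ranked pairs; one reaction energy alone shifts by 4.8 kcal/mol in the median, at least double the 0.5 kcal/mol of a difference; the counts compare one setting with the other and give no verdict on either level. The rule, applied to this pair, misses by 0.6 kcal/mol, within the 0.8 kcal/mol allowed; and the methylthio member keeps the lower reaction energy from M06-2X/def2-TZVP to ωB97M-V/def2-TZVP.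

How often such an estimate holds was counted on some computed cases of the class; for further cases it may hold less often.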